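Groups at the reacting atoms, straight off the drawing: `[N-:5]=[N+:4]=[O:7].CC(=O)C1=CC(=O)[CH:1]=[CH:9]C1=O>>CC(=O)C1=CC(=O)[C@H:1]2[N:5]=[N:4][O:7][C@H:9]2C1=O`. As drawn, from left to right, this step is a 1,3-dipolar cycloaddition of nitrous oxide to an alkene.

The alkene here is a para-benzoquinone carrying an acetyl group: a six-membered carbon ring with two ring carbonyl groups opposite each other. The ring holds two carbon-carbon double bonds. One joins C1 and C9, and each of these two carbons bears one hydrogen and has no substituent beyond that. The other double bond has the acetyl group on one of its carbons and a hydrogen on the other, and it stands apart from the reacting atoms. C1 and C9 each sit directly beside a ring carbonyl carbon. The carbonyl beside C9 is bonded on its other side to the ring carbon with the acetyl group. The carbonyl beside C1 is bonded on its other side to the ring carbon with the hydrogen.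

Nitrous oxide is a chain of three atoms: N5 at one end, N4 in the middle, O7 at the other end. It is drawn with two double bonds, a negative formal charge on N5 and a positive formal charge on N4.

The two ends of that chain bond to the two alkene carbons. O7-C9 forms and N5-C1 forms, in the same step. C9-C1 drops to a single bond, and O7-N4 drops to a single bond. N5-N4 is drawn double on both sides.

New in the product is a ring through C1, N5, N4, O7 and C9, fused to the six-membered carbon ring along C9-C1. C1 now bears a hydrogen and N5, C9 bears a hydrogen and O7, both carbons are drawn as stereocentres, and the formal charges are gone.

Counted from the separated molecules; in this class two molecules meet at the saddle point; all at B3LYP-D3(BJ)/def2-SVP in the gas phase, the geometries and harmonic frequencies too. Added here is the change in zero-point energy, the energy that a molecule's vibrations keep even at absolute zero. A correction of +0.5 kcal/mol leads from 26.1 kcal/mol in electronic energy to 26.6 kcal/mol with zero-point energy. In the 76 reactions counted for this class the median correction is +0.8 kcal/mol, four in five from +0.5 kcal/mol to +1.1 kcal/mol. For a further reaction of the class: its electronic barrier plus 0.8 kcal/mol, margin 0.3 kcal/mol: enough in at least four of five counted reactions. Here: 26.1 kcal/mol plus 0.8 kcal/mol makes 26.9 kcal/mol, against 26.6 kcal/mol computed: 0.3 kcal/mol apart, inside the margin.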